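`Clc1cccc(-c2ccc[n:9][c:7]2[N:1]=[N+:8]=[N-:6])c1`

A six-membered ring with a single ring nitrogen, N9, carries two substituents on neighbouring carbons. C7, the ring carbon bonded to N9, bears an azide group: a chain of three nitrogens in which N1 is attached to C7, N8 stands in the middle with a formal positive charge, and N6 sits at the free end with a formal negative charge. The other ring neighbour of C7 is a carbon bearing a chlorophenyl group, with the chlorine in the meta position. None of the bonds of that group appears among those that change, and it stays on its carbon on both sides of the arrow. The atoms N9, C7, N1, N8 and N6 make up one connected chain, so the two ends of that chain, N9 and N6, belong to the same molecule. In the reactant these two atoms share no bond.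

The step as drawn is `Clc1cccc(-c2ccc[n:9][c:7]2[N:1]=[N+:8]=[N-:6])c1>>Clc1cccc(-c2ccc[n:9]3[n:6][n:8][n:1][c:7]23)c1`. The step drawn here, read from left to right, is an azide-tetrazole ring closure. Reactant and product contain the same atoms, so nothing enters or leaves. The product as drawn holds a five-membered ring of four nitrogens and one carbon, fused to the six-membered ring. N9-N6 is the new bond that forms. Charges are IAO charges and bond orders are Wiberg bond orders in the IAO basis. Two further bonds, C7-N1 and N8-N6, connect the same atoms on both sides of the arrow, and in the calculation the order of C7-N1 goes up while the order of N8-N6 goes down.

Energies now enter the account: what follows is electronic energy at B3LYP-D3(BJ)/def2-SVP in the gas phase wherever nothing else is named, with each barrier counted from the minimum at the reactant end of the path. In how many stages does this path run? The path runs in one stage. Where does the transition state lie? The transition state comes at 44% of the stretch of the path in which the bonds change. Judged by how far the bond changes have come, the transition state is early. The atoms to look at there are N9 and N6. At 44% of the stretch of the path in which the bonds change the electronic energy at B3LYP-D3(BJ)/def2-SVP in the gas phase is 19.5 kcal/mol above the minimum at the reactant end of the path, with N9-N6 at 2.01 Å (bond order 0.42). How high is the barrier of the step? The calculation puts the climb at a barrier of 19.5 kcal/mol in electronic energy above the minimum at the reactant end of the path at B3LYP-D3(BJ)/def2-SVP in the gas phase, beside a barrier of 19.6 kcal/mol in electronic energy above the minimum at the reactant end of the path at ωB97M-V/def2-TZVP//B3LYP-D3(BJ)/def2-SVP in the gas phase. At what place on the path is the new bond between N9 and N6 midway through its change? N9-N6 reaches half of its change at 60% of the stretch of the path in which the bonds change. The bond to look at next is again N9-N6. At 73% of the stretch of the path in which the bonds change the electronic energy at B3LYP-D3(BJ)/def2-SVP in the gas phase is 14.7 kcal/mol above the minimum at the reactant end of the path, with N9-N6 at 1.70 Å (bond order 0.79). At 73% of that stretch the path is not yet at its end: the energy there lies 16.0 kcal/mol above the minimum at the product end of the path. The calculation gives a reaction energy of -1.3 kcal/mol in electronic energy between the minima at the two ends of the path at B3LYP-D3(BJ)/def2-SVP in the gas phase.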